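`C[C:1]1=[CH:4][CH2:8][S:10](=O)(=O)[CH2:3][CH:9]=[C:6]1c1ccncc1>>C/[C:1]([CH:4]=[CH2:8])=[C:6](\c1ccncc1)[CH:9]=[CH2:3].O=[S:10]=O`

`C[C:1]1=[CH:4][CH2:8][S:10](=O)(=O)[CH2:3][CH:9]=[C:6]1C(F)F>>C/[C:1]([CH:4]=[CH2:8])=[C:6](\C(F)F)[CH:9]=[CH2:3].O=[S:10]=O`

The two reactions shown share their class: either one, taken from left to right as drawn, is a cheletropic loss of sulfur dioxide from a 2,7-dihydrothiepine 1,1-dioxide to a hexa-1,3,5-triene whose middle double bond is cis along the chain.

The single change between the two structures is the group on C6: a 4-pyridyl ring in the 4-pyridyl member, a difluoromethyl group in the difluoromethyl member. The left-hand side of each reaction holds one molecule, a seven-membered ring with one sulfur atom in it. Its atoms in sequence are S10, C8, C4, C1, C6, C9 and C3. S10 carries two oxygen atoms, C1 carries a methyl group, and double bonds join C1 to C4 and C6 to C9. The right-hand side holds two molecules: sulfur dioxide, made up of S10 and its two oxygen atoms, and an open-chain triene whose carbon backbone runs C8, C4, C1, C6, C9, C3. The ring is gone on this side, for C8-S10 and C3-S10 break. C8-C4 rises to a double bond, as do C1-C6 and C9-C3. C4-C1 drops to a single bond, and C6-C9 drops to a single bond. On both sides the changed group sits directly on C6, an atom whose bonds change. The carbon atoms that lose their bonds to sulfur lie further off: C3 stands two bonds from C6, and C8 stands three bonds from it.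

Which member has the lower, that is the more negative, reaction energy is said only for differences above 1.0 kcal/mol; gas phase and electronic energy are common to the four reaction energies; the structures of reactants and products were optimised once, at B3LYP-D3(BJ)/def2-SVP, and both levels use them; one definition serves both members: right-hand side less left-hand side, taken between the separate, relaxed molecules of the two sides.

The 4-pyridyl member has a reaction energy of 16.0 kcal/mol at B3LYP-D3(BJ)/def2-SVP, the difluoromethyl member one of 18.0 kcal/mol, so that the 4-pyridyl member lies 2.0 kcal/mol lower.

For the reaction energy at B3LYP-D3(BJ)/def2-TZVP the calculation returns 19.3 kcal/mol for the 4-pyridyl member and 21.5 kcal/mol for the difluoromethyl member: a difference of 2.2 kcal/mol, and the 4-pyridyl member lies lower.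

Subtracting the 4-pyridyl member's reaction energy from the difluoromethyl member's gives the energy of a formal exchange: the difluoromethyl member's reaction forwards, the 4-pyridyl member's backwards.

The step from B3LYP-D3(BJ)/def2-SVP to B3LYP-D3(BJ)/def2-TZVP changes the reaction energy of the 4-pyridyl member by +3.3 kcal/mol and that of the difluoromethyl member by +3.5 kcal/mol; the difference reads +2.0 kcal/mol at B3LYP-D3(BJ)/def2-SVP and +2.2 kcal/mol at B3LYP-D3(BJ)/def2-TZVP and so changes by 0.2 kcal/mol.

For 128 pairs from 92 reactions of the class, this change of level shifts a reaction energy by 3.4 kcal/mol and the difference within a pair by 0.4 kcal/mol, median sizes; in eight pairs out of ten the difference changes by at most 0.8 kcal/mol; a lower member is named at B3LYP-D3(BJ)/def2-SVP in 82 pairs; at B3LYP-D3(BJ)/def2-TZVP that member stays lower in 71, gives way in none, and the call is too close in 11; that count includes this pair.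

For a pair of the class that was not counted, take the difference at B3LYP-D3(BJ)/def2-TZVP to be its value at B3LYP-D3(BJ)/def2-SVP: within 0.8 kcal/mol of that value eight times out of ten; in 71 of the 82 ranked pairs the lower member stays the same; single reaction energies are shifted at least twice as much, 3.4 kcal/mol against 0.4 kcal/mol in the median; agreement between the two settings is counted; the accuracy of either level is a separate matter.

This pair's own difference changes by 0.2 kcal/mol between the two settings, within the rule's 0.8 kcal/mol; the ranking is the same both times: the 4-pyridyl member lies lower at B3LYP-D3(BJ)/def2-SVP and at B3LYP-D3(BJ)/def2-TZVP.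

How often such an estimate holds was counted on some computed cases of the class; for further cases it may hold less often.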